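The task is to follow the step `FC(F)(F)[C:3]1=[CH:5][C@@H:7](c2ccccc2)[O:8]1>>FC(F)(F)[C:3](/[CH:5]=[CH:7]/c1ccccc1)=[O:8]` from its reactant end to its product end, to give the height of its barrier, and to say where its transition state lies.

At the reactant end the molecule holds a four-membered ring with one oxygen atom in it. Reading round that ring gives C3, C5, C7, O8 and back to C3. C3 carries the trifluoromethyl group and is joined to C5 by a double bond. C5 carries one hydrogen. C7 carries the phenyl group and one hydrogen, and it is the stereocentre of the molecule. O8 is joined by single bonds to C3 and to C7.

The product has no ring apart from the phenyl group. O8 stands on C3 alone, as the oxygen of a ketone that keeps the trifluoromethyl group, and C3 is joined to C5 by a single bond. C5 and C7 are joined by a double bond, and the stereocentre is gone.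

Comparing the two drawings, one bond breaks: O8-C7. C3-C5 drops to a single bond, O8-C3 rises to a double bond, and C5-C7 rises to a double bond. The trifluoromethyl group and the phenyl group stand on the same carbons on both sides.

As drawn, from left to right, this step is a four-electron ring opening of a 2H-oxete.

From here on, energies are given in electronic energy at B3LYP-D3(BJ)/def2-SVP in the gas phase, unless something else is named, and a barrier is counted from the minimum at the reactant end of the path. Throughout, by bond order is meant the Wiberg bond order in the IAO basis.

The bond to read along the path is O8-C7, the one that breaks as drawn. At 23% of the stretch of the path in which the bonds change the electronic energy at B3LYP-D3(BJ)/def2-SVP in the gas phase is 9.5 kcal/mol above the minimum at the reactant end of the path, with O8-C7 at 1.72 Å (bond order 0.75).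

Where does the transition state lie? The transition state comes at 56% of the stretch of the path in which the bonds change.

How high is the barrier? The calculation finds a barrier of 14.9 kcal/mol in electronic energy above the minimum at the reactant end of the path at B3LYP-D3(BJ)/def2-SVP in the gas phase. Beside it stands a barrier of 19.1 kcal/mol in electronic energy above the minimum at the reactant end of the path at ωB97M-V/def2-TZVP//B3LYP-D3(BJ)/def2-SVP in the gas phase.

How far has the bond change come at the transition state? Judged by how far the bond change has come at the transition state, 50% (under 40% early, over 60% late), the transition state is central; the per cent of the stretch says where it lies on the way, which is another measure.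

At what point of the stretch does O8-C7 reach half of its change? O8-C7 reaches half of its change at 56% of the stretch of the path in which the bonds change. The path has a single stage.

What is left of O8-C7 towards the close of that stretch? At 94% of the stretch of the path in which the bonds change the electronic energy at B3LYP-D3(BJ)/def2-SVP in the gas phase is 4.9 kcal/mol above the minimum at the reactant end of the path, with O8-C7 at 2.28 Å (bond order 0.13).

The point at 94% of that stretch is not the path's end: its energy stands 38.2 kcal/mol above the minimum at the product end of the path. The step has a reaction energy in electronic energy between the minima at the two ends of the path at B3LYP-D3(BJ)/def2-SVP in the gas phase that comes to -33.3 kcal/mol.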